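`COc1ccc([C:2]([C@@H](C)Sc2ccc(C)cc2)=[O:3])cc1OC.[RuH2:4]<-1<-2(<-[C-]#[O+])<-[NH:5](CC[P]1(C)C)CC[P]2(C)C`

Around Ru4 the ligands and the unnamed hydrogen stay in place on both sides of this step, and C2 keeps its dimethoxyphenyl ring and the neighbouring carbon with its methyl and tolylsulfanyl groups. Your question was this: how high is the climb for H4 from the metal to the ketone? Here are the aryl ketone and the ruthenium dihydride, followed by what they become: `COc1ccc([C:2]([C@@H](C)Sc2ccc(C)cc2)=[O:3])cc1OC.[RuH2:4]<-1<-2(<-[C-]#[O+])<-[NH:5](CC[P]1(C)C)CC[P]2(C)C>>COc1ccc([C@H:2]([C@@H](C)Sc2ccc(C)cc2)[O-:3])cc1OC.[RuH+:4]<-1<-2(<-[C-]#[O+])<-[P](C)(C)CC[NH:5]2CC[P]1(C)C`. The step is the shift of a hydride from a pincer complex of ruthenium to a carbonyl group, as far as the ion pair. An arrow in the drawing is a bond whose two electrons come from the ligand. Energies and geometries are those of OrbMol v2 (a neural network potential). In the starting complex Ru4 carries carbon monoxide and an amine pincer with two dimethylphosphino arms, and at the start the two drawn molecules make up a single complex. H4 sits on Ru4, H5 sits on N5, and O3 is the doubly bonded oxygen on C2. By the drawing, C2-H4 forms while Ru4-H4 breaks.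

The forecaster had the structures, the type of step, the method and a remark on the start, but no number. The forecaster judged H4 loose and hydridic, reasoning that the hydrides across the metal from each other weakened one another and that the carbon monoxide did not offset this. It expected H5 on N5 to hold O3 by a strong hydrogen bond, activating the carbonyl and steadying the growing alkoxide charge, while the methyl groups on phosphorus left easy access to the metal. It took the ketone for a moderate acceptor, reasoning that the dimethoxyphenyl ring donated into the carbonyl and lost that conjugation on reduction, which raised the cost somewhat, while the sulfur group withdrew slightly and added bulk. It therefore expected a barrier low but not negligible. It reasoned that charge separation in the gas phase was normally costly, but that tight ionic contact and the hydrogen bond recovered most of that cost, and with an open site left at Ru4 and a carbon-hydrogen bond gained it judged the step slightly uphill. It expected a saddle point somewhat early to central, with the hydride weakly held.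

Now for the height you asked about. OrbMol v2 aims to copy ωB97M-V/def2-TZVPD; a small network trained at that level on similar steps corrected the electronic energies. The electronic energies hold no zero-point energy, while a hydrogen moves in this step. The zero is the first minimum, in gas-phase electronic energy. Going forward, H4 crosses a saddle point 8.6 kcal/mol above the start. One conformer and arrangement of the partners was followed, and a lower one may exist. The guess for the barrier, 9.0 kcal/mol, turned out 0.4 kcal/mol too high.

Look at H4 as it passes from Ru4 to C2. Ru4-H4 stands at 1.79 Å in the transition state, and at the saddle point C2-H4 is 1.61 Å. On Ru4-H4 at the saddle point the forecaster said 1.87 Å, which is 0.08 Å too long, and the forecast of 1.52 Å for C2-H4 at the saddle point ended up 0.09 Å too short. At the transition state the angle Ru4-H4-C2 comes to 137°. On the ketone side, O3-C2 is 1.25 Å at the saddle, and O3···H5 is 2.01 Å at the transition state. N5-H5 is 1.03 Å in the transition structure, and the angle N5-H5-O3 is 146° in the transition structure. Ru4-N5 is 2.18 Å in the transition structure. No bond lengths are given for the start and the end, as too few were checked.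

In the drawing of the end, C2 carries the former H4, O3 is a negatively charged oxygen, and N5 still bears H5. The step ends at an ion pair, in which O3 is held by H5 on N5, and at the end H4 still bridges to Ru4, though the drawing shows no bond. Counted from the start, the final form is 6.7 kcal/mol higher. On the end minus the start the forecaster said 3.0 kcal/mol, which is 3.7 kcal/mol too low. The ion pair faces a barrier that comes to 1.9 kcal/mol for the way back. One barrier of the step, forward or back, is near the method's error.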